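`CC1(C)C[CH:6]([Se@@:4](C)=[O:9])[CH2:3]1`

The selenium atom Se4 carries a methyl group and the oxygen O9, and it sits on C6 of a four-membered carbon ring. The ring neighbour C3 bears H3 and is bonded to the ring carbon with the two methyl groups; a methylene group joins that carbon to C6 on the other side. The step as drawn is `CC1(C)C[CH:6]([Se@@:4](C)=[O:9])[CH2:3]1>>C[Se:4][OH:9].CC1(C)C[CH:6]=[CH:3]1`. The step drawn here, read from left to right, is a selenoxide syn elimination. Read from the two sides, H3 moves from C3 to O9: H3-O9 forms, while H3-C3 and C6-Se4 break. Se4-O9 drops to a single bond, C3-C6 rises to a double bond in the ring of `CC1(C)C=CC1`, and `C[Se]O` separates from it.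

How high does the saddle point between these two sides stand? And when one speaks of the barrier of this step, which number is meant? Unless something else is named, barriers are counted from the reactant at its lowest located minimum and given in electronic energy, in the gas phase, at ωB97M-V/def2-TZVP//B3LYP-D3(BJ)/def2-SVP. The saddle point presents a barrier of 29.7 kcal/mol in electronic energy above the reactant at its lowest located minimum at ωB97M-V/def2-TZVP//B3LYP-D3(BJ)/def2-SVP in the gas phase.

What becomes of this figure once vibrations enter? With zero-point energy included, the step shows a barrier of 25.8 kcal/mol in electronic energy with zero-point energy above the reactant at its lowest located minimum at ωB97M-V/def2-TZVP//B3LYP-D3(BJ)/def2-SVP in the gas phase. The next kind of energy is enthalpy, where the computed step has a barrier of 25.8 kcal/mol in enthalpy above the reactant at its lowest located minimum at ωB97M-V/def2-TZVP//B3LYP-D3(BJ)/def2-SVP in the gas phase.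

The next figure is the one that enters the rate constant in transition state theory: the difference between the transition state and the reactant with thermal and entropy terms included. In the harmonic treatment, the calculation places the saddle point at a barrier of 26.0 kcal/mol in free energy (harmonic, 1 atm) above the reactant at its lowest located minimum at ωB97M-V/def2-TZVP//B3LYP-D3(BJ)/def2-SVP in the gas phase. With the low modes handled after Grimme, the step has a barrier of 25.8 kcal/mol in free energy (low modes after Grimme, 1 atm) above the reactant at its lowest located minimum at ωB97M-V/def2-TZVP//B3LYP-D3(BJ)/def2-SVP in the gas phase. Changing the standard state, the harmonic figure becomes a barrier of 26.0 kcal/mol in free energy (harmonic, 1 M) above the reactant at its lowest located minimum at ωB97M-V/def2-TZVP//B3LYP-D3(BJ)/def2-SVP in the gas phase, and the Grimme figure becomes a barrier of 25.8 kcal/mol in free energy (low modes after Grimme, 1 M) above the reactant at its lowest located minimum at ωB97M-V/def2-TZVP//B3LYP-D3(BJ)/def2-SVP in the gas phase.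

Where does the step lead? The path has a reaction energy that comes to 1.3 kcal/mol in electronic energy between the minima at the two ends of the path at B3LYP-D3(BJ)/def2-SVP in the gas phase. The step shows a reaction energy that comes to 3.4 kcal/mol in electronic energy between the minima at the two ends of the path at ωB97M-V/def2-TZVP//B3LYP-D3(BJ)/def2-SVP in the gas phase.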